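We begin with what the forecaster could see: the drawn structures and the list of bonds that change. It saw no number of the calculation, neither an energy nor a length. So we put the same drawing on the board and look at it the same way: `O1C(=O)[C@H](O)C[C@]1([CH2:7][C@H:8]([O:6][C:3](=[O:2])C)C)COC(=O)c1c(C)cc(cc1O)O>>[C:3]([OH:2])(C)=[O:6].O1C([C@H](O)C[C@@]1(COC(=O)c1c(O)cc(O)cc1C)/[CH:7]=[CH:8]/C)=O`.

In kind, the step is a loss of acetic acid from an acetate.

On the left, O6 links C8 to the acetyl carbon C3, and O2 is the carbonyl oxygen on C3. C8 carries a methyl group. C7 is a methylene carbon between C8 and the quaternary carbon of the ring. On the right, the former H7 sits on O2. By the drawing, O2-H7 forms while O6-C8 and C7-H7 break. C8-C7 rises to a double bond, C3-O2 becomes a single bond and C3-O6 becomes a double bond.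

The forecaster pictured O2 reaching over to take H7 from C7 as O6-C8 came apart. It reasoned that cleavage of the carbon-oxygen bond should be further along than the proton transfer. The forecaster expected appreciable positive charge on C8 and appreciable negative charge on the departing acetate unit. It reasoned that the methyl group on C8 would stabilise that charge and lower the barrier. It thought the ring oxygen would make H7 slightly more acidic and offer little help to the charge at C8. The forecaster judged that these effects would roughly cancel. It expected charge separation in the gas phase to push the barrier up. For the geometry, the forecaster expected a strongly stretched carbon-oxygen bond with an ion-pair-like character. It reasoned that C7-H7 should be only moderately stretched because the proton transfer would be less far along.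

Now we turn to the calculation.

Coordinates and energies were taken from a neural network potential, OrbMol v2. The potential stands in for ωB97M-V in def2-TZVPD. A small network taught on like steps at the potential's target DFT level adjusted the electronic energies and left the geometries unchanged.

Gas-phase electronic energy is meant, counted from the starting minimum.

How high is the climb? For this step we write down an activation barrier of 48.8 kcal/mol. The blind guess of 47.0 kcal/mol for the barrier lay 1.8 kcal/mol too low. Beside it on the board goes a reaction energy that comes to 10.8 kcal/mol from start to end of the path, where the products remain together as one complex. The path was followed from one initial conformer.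

Now the geometry, one bond at a time. The bond orders are of Wiberg's kind, from GFN2-xTB. We take the breaking carbon-oxygen bond. On the board goes O6-C8 measuring 1.45 Å in the path's first minimum, and against it we set O6-C8 measuring 2.03 Å at the saddle. The guess of 2.10 Å for O6-C8 came out 0.07 Å too long.

The same structure gives O6-C8 with a bond order of 0.30 and O2-H7 with a bond order of 0.36. For the bond that forms to hydrogen we note O2-H7 measuring 1.31 Å at the saddle point, and beside it O2-H7 measuring 0.98 Å in the path's last minimum. Around the acetyl carbon we read C3-O2 with a bond order of 1.40 in the transition state and C3-O6 with a bond order of 1.49. Between the two carbons of the side chain stands C8-C7 with a bond order of 1.37.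

That leaves the bond that gives up H7, which shows C7-H7 with a bond order of 0.45. We pair C7-H7 measuring 1.09 Å at the start of the path with C7-H7 of length 1.31 Å in the transition structure. The forecast of 1.27 Å for C7-H7 lay 0.04 Å too short. Zero-point energy is left out of the electronic energies, and a hydrogen moves in this step.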